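What can be told from the drawing alone? The forecaster thought of an intramolecular cycloaddition on seeing `CC(=O)O/[CH:2]=[CH:4]/COC/[CH:8]=[CH:7]/[CH:6]=[CH2:5]`. The chain holds a diene running from C8 to C5 and an alkene, C2 and C4, whose C2 carries the acetoxy group. A link of a methylene group, an ether oxygen and a second methylene group joins C4 to C8. In the product `CC(=O)O[C@H:2]1[CH2:5][CH:6]=[CH:7][C@H:8]2COC[C@@H:4]21` a six-membered carbocycle is fused to a five-membered ring that contains the oxygen. C5-C2 forms and C8-C4 forms, and the path considered is the trans one.

How high should the climb be? The forecaster judged the electronic match of diene and alkene to be weak, so it expected the barrier of a largely unactivated addition. It reasoned that the tether would help by placing the ends near each other, and that the trans fusion would cost something by twisting the tether.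

Which of the new bonds should be the tighter one at the saddle point? The forecaster argued that C4 should be the more nucleophilic end of the alkene, and that the short link should keep it near C8. It therefore expected C8-C4 to be clearly shorter than C5-C2, whose ends it thought free to stay apart. And where on the path should the saddle point lie? The forecaster reasoned that both distances would still exceed a single bond and that the double bonds would be only partly reorganised, so it guessed a central transition state.

What has to be known before any of this can be weighed is the geometry. In the optimised saddle point one finds C5-C2 at 2.35 Å at the transition state. On that distance, the forecast of 2.38 Å for C5-C2 came out 0.03 Å too long, which counts as a hit. The tethered contact comes next, with C8-C4 at 2.14 Å. The forecast of 2.14 Å for C8-C4 came out exactly right, which counts as a hit. For reference, the finished ring has C5-C2 at 1.54 Å at the product end of the path and C8-C4 at 1.53 Å.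

How high is the saddle point? A convention is needed here: what follows is electronic energy at ωB97M-V/def2-TZVP on geometries from B3LYP-D3(BJ)/def2-SVP in the gas phase wherever nothing else is named, with each barrier counted from the reactant at its lowest located minimum. How much depends on the functional is a fair question, and with the saddle point and the minima on both sides kept as optimised at B3LYP-D3(BJ)/def2-SVP, the barrier in electronic energy above the reactant at its lowest located minimum in the gas phase comes to 25.1 kcal/mol at B3LYP-D3(BJ)/def2-SVP, 25.2 kcal/mol at B3LYP-D3(BJ)/6-31G(d), 27.4 kcal/mol at M06-2X/6-31G(d), 28.5 kcal/mol at ωB97X-D/def2-SVP and 29.4 kcal/mol at ωB97M-V/def2-TZVP. For the height of the climb, the blind forecast of 27.0 kcal/mol for the barrier in electronic energy above the reactant at its lowest located minimum at ωB97M-V/def2-TZVP//B3LYP-D3(BJ)/def2-SVP in the gas phase came out 2.4 kcal/mol too low. Does a surrounding medium matter? In the calculation, going from the gas phase to the SMD (solvation model based on density) continuum model of toluene at B3LYP-D3(BJ)/def2-SVP, in electronic energy, moves the barrier, counted from the reactant at its lowest located minimum, by 0.0 kcal/mol, which counts as about the same, and going from the gas phase to the SMD (solvation model based on density) continuum model of acetonitrile at B3LYP-D3(BJ)/def2-SVP, in electronic energy, moves the barrier, counted from the reactant at its lowest located minimum, by 0.3 kcal/mol, which counts as about the same. On the far side of the saddle point lies a -38.0 kcal/mol reaction energy in electronic energy between the separate, relaxed molecules of the two sides at ωB97M-V/def2-TZVP//B3LYP-D3(BJ)/def2-SVP in the gas phase.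

How far have the bonds come at the top? A measure of bonding is required for that question: the bond orders are of Wiberg's kind, in the IAO basis and the charges are IAO charges, at B3LYP-D3(BJ)/def2-SVP. Does the path have any pause in it? The computed answer is that along the path the bonds change in one stage, and the calculation assigns a synchronicity of 0.93 at the transition state. By the measure of bonding C5-C2 has covered 33% of the way to its product bond order at the transition state, and C8-C4 has covered 38% of the way to its product bond order. The average is also available: the two forming bonds have made 36% of their change in bond order on average. Among the bonds of the old diene and alkene the calculation shows C5-C6 with a bond order of 1.54, C7-C8 with a bond order of 1.46 and C2-C4 with a bond order of 1.46. The bond in the middle of the diene appears as C6-C7 with a bond order of 1.37. Concerning the place of the saddle point on the path, the blind forecast that the transition state would be central does not hold: the saddle point is early.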